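`O=[C:5]=[CH:3]Br.C[C:7](F)=[C:9]=O`

Look at the drawn ketenes first, at what hangs on the carbons that will react. One ketene stays the same in all four reactions: `C[C:7](F)=[C:9]=O`, with a methyl group and a fluorine on its end carbon C7 and an oxygen on its central carbon C9. The other ketene has a hydrogen and the varied group on its end carbon C3, and an oxygen on its central carbon C5. That varied group is bromine in `O=C=CBr`, a methyl group in `CC=C=O`, a trifluoromethyl group in `O=C=CC(F)(F)F` and fluorine in `O=C=CF`.

The reaction is the same each time, and the bromo member can stand for all four: `O=[C:5]=[CH:3]Br.C[C:7](F)=[C:9]=O>>C[C@@:7]1(F)[C:5](=O)[C@H:3](Br)[C:9]1=O`. The end carbon of each ketene bonds to the central carbon of the other. C3-C9 forms and C5-C7 forms. C3-C5 drops to a single bond, and C7-C9 drops to a single bond. The product in every case is a four-membered ring with two ketone groups set across from each other. Of the other two ring carbons, one carries the methyl group and the fluorine, and the one across the ring carries the hydrogen and the varied group.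

The varied group therefore sits directly on a reacting atom, C3, and C5 is the next atom along. The four split into two pairs as drawn. Bromine and fluorine put a halogen atom straight onto C3. The methyl and trifluoromethyl groups put a carbon onto C3, and in the trifluoromethyl group that carbon carries three fluorines.

How high is the barrier for each of the four? The forecaster reasoned that the attack of C7 on C5 would decide the barrier. It reasoned that pulling electron density out of the varied ketene should make C5 a readier target and lower the barrier, and that feeding density in should raise it. The forecaster expected the strongest pull from the trifluoromethyl group and the lowest barrier with it. The forecaster judged that fluorine would come next, with its strong pull and a raised ground state for the ketene. Bromine should pull less and give some density back through its lone pairs, so it would sit a little behind fluorine. The methyl group was expected to donate and to pair two electron-rich ketenes, which would give the highest barrier.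

Now to the calculation: what follows is electronic energy at ωB97M-V/def2-TZVP on geometries from B3LYP-D3(BJ)/def2-SVP in the gas phase wherever nothing else is named, with each barrier counted from the separated molecules. The blind forecast that the barriers would rise in the order the trifluoromethyl member, the fluoro member, the bromo member and the methyl member does not hold: in rising order of the barrier in electronic energy above the separated molecules at ωB97M-V/def2-TZVP//B3LYP-D3(BJ)/def2-SVP in the gas phase: the methyl member, 6.3 kcal/mol, and the fluoro member, 7.2 kcal/mol, about the same; the bromo member, 9.3 kcal/mol; the trifluoromethyl member, 15.7 kcal/mol. The four members span a range of 9.4 kcal/mol between the lowest and the highest value of the barrier in electronic energy above the separated molecules at ωB97M-V/def2-TZVP//B3LYP-D3(BJ)/def2-SVP in the gas phase in the series.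

Now the reaction energies. In rising order of the reaction energy in electronic energy between the separate, relaxed molecules of the two sides at ωB97M-V/def2-TZVP//B3LYP-D3(BJ)/def2-SVP in the gas phase: the fluoro member, -44.0 kcal/mol; the bromo member, -38.9 kcal/mol, and the methyl member, -38.8 kcal/mol, about the same; the trifluoromethyl member, -33.8 kcal/mol. Does the reaction energy go along with the barrier here? Among the four members, in every pair that differs in both, the lower barrier in electronic energy above the separated molecules at ωB97M-V/def2-TZVP//B3LYP-D3(BJ)/def2-SVP in the gas phase goes with the lower reaction energy between the separate, relaxed molecules of the two sides; in one further pair the barrier differs though the reaction energy does not.

Now the two new bonds, and how long they stand at the transition state. For the bond at the varied carbon, in rising order of the length of C3-C9 at the transition state: the methyl member, 1.61 Å; the trifluoromethyl member, 1.65 Å; the bromo member, 1.91 Å; the fluoro member, 1.97 Å. For the other new bond, in rising order of the length of C5-C7 at the transition state: the methyl member, 2.53 Å; the trifluoromethyl member, 2.57 Å; the bromo member, 2.90 Å; the fluoro member, 2.95 Å.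

For the rest of the comparison, charges are IAO charges and bond orders are Wiberg bond orders in the IAO basis, at B3LYP-D3(BJ)/def2-SVP. How far have the two new bonds come at the transition state? Take bromine on C3: on average the two forming bonds stand at 27% of their change in bond order at the transition state of the bromo member, and the transition state of the bromo member is early. For fluorine, on average the two forming bonds stand at 25% of their change in bond order at the transition state of the fluoro member, and the transition state of the fluoro member is early. Moving to the carbon groups, on average the two forming bonds stand at 52% of their change in bond order at the transition state of the methyl member, and the transition state of the methyl member is central. In the trifluoromethyl case, on average the two forming bonds stand at 49% of their change in bond order at the transition state of the trifluoromethyl member, and the transition state of the trifluoromethyl member is central.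

How evenly do the two new bonds change? In rising order of the synchronicity at the transition state: the bromo member, 0.17, and the fluoro member, 0.19, about the same; the trifluoromethyl member, 0.38, and the methyl member, 0.39, about the same. Which of the two has come further? In the halogen pair, C3-C9 is further along than C5-C7 at the transition state of the bromo member, and C3-C9 is further along than C5-C7 at the transition state of the fluoro member. In the pair with carbon on the reacting atom, at the transition state of the methyl member, C5-C7 is less advanced than C3-C9, and C3-C9 is further along than C5-C7 at the transition state of the trifluoromethyl member. With C3-C9 leading in every member, the forecaster's guess that the attack of C7 on C5 would be the deciding one is not borne out at this level.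

The atom that carries the varied group is C3, and its charge comes next. In rising order of the charge on C3 at the transition state: the bromo member, -0.33 e; the trifluoromethyl member, -0.27 e; the methyl member, -0.19 e; the fluoro member, 0.02 e. Does the charge on C3 go along with the barrier? Among the four members, in four of the five pairs that differ in both, the lower barrier in electronic energy above the separated molecules at ωB97M-V/def2-TZVP//B3LYP-D3(BJ)/def2-SVP in the gas phase goes with the more positive charge on C3 at the transition state, in the other one with the more negative.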